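At the reactant end of the path, before any bond has started to change, the step stands as `c1ccc(O[C:4](=[CH2:7])[N-:5][N+:8]#[C:3]c2ccccc2)cc1>>c1ccc(O[C:4]2=[N:5][N:8]=[C:3](c3ccccc3)[CH2:7]2)cc1`. As drawn, from left to right, this step is a 1,5-electrocyclisation of an N-vinyl nitrile imine. The reactant `[CH2:7]=[C:4]([N-:5][N+:8]#[C:3]c1ccccc1)Oc1ccccc1` is one open chain of five reacting atoms, running C7, C4, N5, N8, C3 in that order, and the chain carries two groups besides hydrogen. C7 is a terminal methylene carbon, doubly bonded to C4 and carrying two hydrogens and no other group. C4 carries the phenoxy group through its oxygen, and its remaining bond goes to N5. N5 bears the formal negative charge and N8 the formal positive charge, and neither nitrogen carries a substituent. N8 is triply bonded to C3, and C3 carries a phenyl group directly on carbon. Of the two atoms at the ends of the chain, C3 bears the phenyl group and C7 bears hydrogens alone, while the phenoxy group stands on C4, the neighbour of C7.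

The two chain ends are the atoms that join. C3-C7 forms as the new bond; it is the one bond that forms, and no bond breaks as drawn. Three other bonds change order along the chain. N5-C4, a single bond in the reactant, rises to a double bond. C4-C7 drops to a single bond. C3-N8, triple in the reactant, is a double bond in the product. The bond between the two nitrogens is drawn single on both sides of the reaction. The product `c1ccc(O[C:4]2=[N:5][N:8]=[C:3](c3ccccc3)[CH2:7]2)cc1` carries no formal charges. It holds a five-membered ring of three carbons and two adjacent nitrogens. In it, C7 is a methylene carbon between C3 and C4 and still has both its hydrogens. C4 keeps the phenoxy group and is doubly bonded to N5. C3 keeps the phenyl group and is doubly bonded to N8. No atom is gained or lost, no hydrogen moves, and the phenoxy and phenyl groups stand outside the new ring. At B3LYP-D3(BJ)/def2-SVP in the gas phase: electronic energies, counted from the minimum at the reactant end of the path; a bond's progress is the share made of its change in Wiberg bond order between the path's two ends. The barrier comes to 15.6 kcal/mol, the reaction energy to -42.5 kcal/mol. The saddle point in numbers: C3-C7 2.44 Å (bond order 0.31). 26%: so far the forming bond has come at the saddle point; over 104 steps of the class, computed alike, the median is 26%, and the middle eight tenths run from 25% to 28%: this step lies at that median. Of these steps the half with a reaction energy of -39.9 kcal/mol or under has its saddle points at a median of 26%, the other half at 27%: within a point of each other: in this class the two halves do not part; this step is of the more downhill half. Its class beside two others computed alike, in the order of their median reaction energies; each gives that median and the median of how far the bonds have come at the saddle points: this step's own class, 104 steps: -39.9 kcal/mol, 26%; 136 steps of the kind a [4+2] cycloaddition of an alpha-oxoketene with a carbonyl compound to a 1,3-dioxin-4-one: -22.6 kcal/mol, 24%; 76 steps of the kind a 1,3-dipolar cycloaddition of nitrous oxide to an alkene: +0.9 kcal/mol, 42%. In this step's class the bonds have come within 2 points of the class's median in eight of ten or more of the steps: so much to allow for on a next step of the class. This step's reaction energy is better taken from ωB97M-V/def2-TZVP, which on the same geometries gives -52.0 kcal/mol. At ωB97M-V/def2-TZVP the median reaction energy for this step's class would be about -51 kcal/mol in place of -39.9 kcal/mol. At ωB97M-V/def2-TZVP the median reaction energy for the 1,3-dipolar cycloaddition of nitrous oxide to an alkene would be about -5 kcal/mol in place of +0.9 kcal/mol, so over half of the steps counted for it are downhill, not uphill.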